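At the reactant end of the path sit two small molecules, the diazo compound `COC(=O)[CH:9]=[N+:7]=[N-:2]` and the alkyne `C[C:3]#[C:6]CO`. The product as drawn is `COC(=O)[C@@H:9]1[N:7]=[N:2][C:6](CO)=[C:3]1C`. As drawn, from left to right, this step is a 1,3-dipolar cycloaddition of a diazo compound to an alkyne.

Start with the diazo compound. C9 carries the ester group and one hydrogen, and it is joined to N7, which is joined in turn to the end nitrogen N2. As drawn, N7 has a formal positive charge and N2 a formal negative charge. In the alkyne, a triple bond joins C3 and C6. C3 carries a methyl group and C6 carries a hydroxymethyl group, and neither of these two carbons bears a hydrogen.

Compare the two sides of the drawing and the bookkeeping is short. Two bonds form: C9-C3 and N2-C6. The carbon with the methyl group ends up on the carbon with the ester group, and the carbon with the hydroxymethyl group ends up on the end nitrogen. C9-N7 drops to a single bond, and C3 and C6 are joined by a double bond in the product. The product ring has five atoms: C9, N7, N2, C6 and C3. N7 and N2 stay linked to each other in that ring, and their formal charges are gone. C9 still holds its hydrogen and its ester group.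

The drawing leaves open where the transition state lies, how high it stands and where the atoms are along the way. Reading the path needs two conventions. The bond orders are of Wiberg's kind, in the IAO basis. Unless something else is named, an energy here is an electronic energy at B3LYP-D3(BJ)/def2-SVP in the gas phase and a barrier is counted from the complex of the two partners.

Now the path itself. Along the path the bonds change in one stage. Where does the transition state lie? The transition state is reached at 34% of the stretch of the path in which the bonds change. And how far have the bond changes come by then? Judged by how far the bond changes have come at the transition state, 28% on average (under 40% early, over 60% late), the transition state is early; the per cent of the stretch says where it lies on the way, which is another measure. What does it cost to get over that point? The computed climb comes out as a 26.9 kcal/mol barrier at B3LYP-D3(BJ)/def2-SVP in the gas phase, in electronic energy, above the complex of the two partners. Beside it stands a 27.5 kcal/mol barrier at ωB97M-V/def2-TZVP//B3LYP-D3(BJ)/def2-SVP in the gas phase, in electronic energy, above the complex of the two partners.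

What lengths and bond orders do C9-C3 and N2-C6 have along the stretch? On the computed path, 48% of the way along the stretch of the path in which the bonds change, the electronic energy at B3LYP-D3(BJ)/def2-SVP in the gas phase lies 23.5 kcal/mol above the complex of the two partners; C9-C3 measures 2.09 Å (bond order 0.50), N2-C6 measures 2.09 Å (0.47). And where do C9-C3 and N2-C6 stand towards the close of the stretch? In the calculation, 98% of the way along that stretch, the energy lies at -25.0 kcal/mol; C9-C3 measures 1.57 Å (bond order 0.95), N2-C6 measures 1.55 Å (0.99).

The point at 98% of that stretch is not the path's end: its energy stands 9.7 kcal/mol above the minimum at the product end of the path. For the whole step the calculation gives a -34.7 kcal/mol reaction energy at B3LYP-D3(BJ)/def2-SVP in the gas phase, in electronic energy, between the minima at the two ends of the path.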